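Here is the step, and your job is to list the bonds that have to be made and broken: `CC(C)Oc1ccc[c:6](-[c:1]2[n:7][o:9][c:8](=O)[o:4]2)c1>>CC(C)Oc1ccc[c:6]([N:7]=[C:1]=[O:4])c1.O=[C:8]=[O:9]`. One bond forms, C6-N7. Three bonds break: C6-C1, N7-O9 and C8-O4. Can you find those four on the drawing?

Start with the reactant, `CC(C)Oc1ccc[c:6](-[c:1]2[n:7][o:9][c:8](=O)[o:4]2)c1`. It holds two rings joined by a single bond, C6-C1. One is a benzene ring, and C6 is its carbon at that junction. The other is a five-membered ring, and you walk round it as C1, N7, O9, C8, O4 and back to C1. That ring holds two carbons, one nitrogen and two oxygens. C8 also carries a carbonyl oxygen outside the ring.

What sits on or next to the reacting atoms? On the benzene ring an isopropoxy group stands meta to C6, with one ring carbon bearing hydrogen between C6 and the carbon that carries the group. Both ring neighbours of C6 bear hydrogen. C1 carries the benzene ring as its one group outside the five-membered ring, and N7, O9 and O4 carry none.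

On the other side of the arrow stand `CC(C)Oc1cccc(N=C=O)c1` and `O=C=O`. As drawn, from left to right, this step is a loss of carbon dioxide from a dioxazolone to an isocyanate (the Lossen type).

Now follow the atoms through. What happens at N7? N7-O9 breaks, and C6-N7 forms. C6-C1 breaks, which moves the benzene ring from C1 to N7. What remains on C1? Its neighbours are now N7 and O4. C8-O4 breaks, O4 stays on C1, and C1-O4 rises to a double bond. That gives the chain C6, N7, C1, O4 of the isocyanate. And where do C8 and O9 go? They leave with the carbonyl oxygen of C8 as carbon dioxide, and O9-C8 rises to a double bond. The five-membered ring is gone from both products, and the isopropoxy group stands unchanged on the benzene ring, now meta to the carbon that bears N7.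

So you have four bonds that form or break. How far has each of them come at the saddle point, and where does this step stand among its like?

How far a bond has come means the share that it has made of its change in Wiberg bond order between the path's two ends; energies are electronic, at B3LYP-D3(BJ)/def2-SVP, in the gas phase, counted from the minimum at the reactant end of the path. The step has a barrier of 41.9 kcal/mol and a reaction energy of -46.2 kcal/mol. At the saddle point C6-N7 measures 2.15 Å (bond order 0.17), C6-C1 measures 1.53 Å (bond order 0.85), N7-O9 measures 1.96 Å (bond order 0.33) and C8-O4 measures 2.11 Å (bond order 0.21). 45%: so far, on the mean, the four forming and breaking bonds have come at the saddle point; over 65 steps of the class, computed alike, the median is 45%, and the middle eight tenths run from 44% to 46%: this step lies at that median. Halved at the median of their reaction energies, -46.0 kcal/mol, these steps show a median of 45% at the saddle points of the more downhill half and of 46% in the other half: within a point of each other: in this class the two halves do not part; this step is of the more downhill half. Beside two other classes computed alike, from the most downhill on, each with its median reaction energy and the median of how far the bonds have come at its saddle points: this step's own class, 65 steps: -46.0 kcal/mol, 45%; 53 steps of the kind a [2+2] cycloaddition of a ketene with an alkene to a cyclobutanone: -28.4 kcal/mol, 41%; 382 steps of the kind an azide-tetrazole ring closure: +0.9 kcal/mol, 36%. A next step of this step's class has one point to allow for around the class's median: eight of ten or more of its steps keep within that. At the more reliable ωB97M-V/def2-TZVP the median reaction energy for the azide-tetrazole ring closure would be about -5 kcal/mol in place of +0.9 kcal/mol, so over half of the steps counted for it are downhill, not uphill.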